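Look at the two molecules with me and begin where the forecaster began. The forecaster thought at once of a ring closure in a single event. The atoms are easy to place: partner A is `[CH2:1]=[CH:6][C:5](=[CH2:3])S(C)(=O)=O`, which bears C1, C3, C5 and C6, and partner B is `N#C[C:9]#[C:4]C#N`, which bears C4 and C9. You can read the changes off the drawings. C1-C9 forms and C3-C4 forms, so a ring of six atoms closes. C1-C6 drops to a single bond, C5-C3 drops to a single bond, C6-C5 rises to a double bond, and C9-C4 drops to a double bond.

How high did the forecaster place the barrier? The forecaster reasoned that the two cyano groups would make the alkyne a strong taker of electrons. It reasoned that the sulfonyl group on C5 would drain the diene, so that the pairing should be weaker than with an unsubstituted diene. To the forecaster, the cost of bringing two molecules together would then come on top of the electronic part.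

What about the two new bonds? The forecaster argued that the sulfonyl group would pull hardest on the neighbouring end C3, and that C1 should keep the larger share of the filled frontier orbital. It therefore expected C1-C9 to be the shorter contact at the saddle point and C3-C4 the longer one. The forecaster also judged that a step releasing energy should have its saddle point early on the path.

Now turn to the optimised saddle point, where the reacting atoms form a ring of six atoms. At one end you find C1-C9 at 2.34 Å at the transition state. On that contact, the forecast of 2.18 Å for C1-C9 was 0.16 Å too short. At the sulfonyl side of the ring the structure has C3-C4 at 2.30 Å. The forecast of 2.36 Å for C3-C4 was 0.06 Å too long, which counts as a hit.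

How far along are these bonds? A convention comes before the answer: by bond order is meant the Wiberg bond order in the IAO basis, by charge the IAO charge, at B3LYP-D3(BJ)/def2-SVP. By that count, C1-C9 has covered 26% of the way to its product bond order at the transition state, and C3-C4 has covered 27% of the way to its product bond order. Does charge move between the molecules? It does: partner A has given up 0.21 e of charge at the transition state. As for the place of the saddle point on the path, the blind forecast that the transition state would be early holds: the saddle point is early.

That leaves the height, and you need one more convention: unless something else is named, an energy here is a free energy (harmonic, 1 M) at ωB97M-V/def2-TZVP on geometries from B3LYP-D3(BJ)/def2-SVP in the gas phase, and a barrier is counted from the separated molecules. Several methods were tried on the same geometries: with the saddle point and the minima on both sides kept as optimised at B3LYP-D3(BJ)/def2-SVP, the barrier in free energy (harmonic, 1 M) above the separated molecules in the gas phase comes to 21.1 kcal/mol at B3LYP-D3(BJ)/def2-SVP, 22.1 kcal/mol at B3LYP-D3(BJ)/def2-TZVP, 23.5 kcal/mol at M06-2X/6-31G(d), 24.9 kcal/mol at ωB97X-D/def2-SVP and 25.1 kcal/mol at ωB97M-V/def2-TZVP. The product side lies at a reaction energy in free energy (harmonic, 1 M) between the separate, relaxed molecules of the two sides at ωB97M-V/def2-TZVP//B3LYP-D3(BJ)/def2-SVP in the gas phase that comes to -58.6 kcal/mol. The climb itself comes out as a 25.1 kcal/mol barrier in free energy (harmonic, 1 M) above the separated molecules at ωB97M-V/def2-TZVP//B3LYP-D3(BJ)/def2-SVP in the gas phase. For the height, the blind forecast of 26.0 kcal/mol for the barrier in free energy (harmonic, 1 M) above the separated molecules at ωB97M-V/def2-TZVP//B3LYP-D3(BJ)/def2-SVP in the gas phase was 0.9 kcal/mol too high, which counts as a hit.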